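Question: for the exo ring closure between `C=CC(=C)C` and `O=Cc1cccs1`, how high is the barrier, how long are the two forming bonds at the saddle point, and where on the path does that saddle point lie?

The forecaster could see the drawn structures, the list of changing bonds, the level and the medium; no energy, length or bond order was at hand. The labelled reaction is `C[C:5]([CH:9]=[CH2:6])=[CH2:8].c1csc([CH:4]=[O:7])c1>>C[C:5]1=[CH:9][CH2:6][C@H:4](c2cccs2)[O:7][CH2:8]1`. To fix the names, partner A is `[CH2:6]=[CH:9][C:5](=[CH2:8])C`, which bears C5, C6, C8 and C9, and partner B is `[O:7]=[CH:4]c1cccs1`, which bears C4 and O7. Read off the drawings, C6-C4 forms and C8-O7 forms, and the product carries a six-membered ring that contains the oxygen. Inside that ring C9-C5 rises to a double bond, while C6-C9, C5-C8 and C4-O7 each drop to a single bond. The methyl group stands on C5 and the thiophene ring on C4.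

The forecaster reasoned that the carbonyl carbon C4 would be the electrophilic site and, probably mistakenly, that C6 would be the nucleophilic end of the four-carbon unit; in the usual picture that end is C8. It reasoned that attack through C6 would leave positive character next to C5, and that the methyl group should stabilise it there (probably also a mistake, as a methyl group on the middle carbon of an allyl cation does little for the charge at its ends). The carbon-carbon bond was therefore expected to be the more advanced of the two at the saddle point, and the carbon-oxygen contact was expected to be still long and weakly engaged. The forecaster judged that one advanced bond and one lagging bond should place the saddle point centrally on the path. For the barrier, the forecaster argued that the thiophene ring would temper the aldehyde's electrophilicity and that no catalyst would activate the oxygen. It thought that the methyl group should take something off the climb again.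

Now the geometry of the optimised saddle point, whose reacting atoms form a ring of six. The carbon-carbon contact comes out as C6-C4 measuring 2.16 Å at the transition state. On this distance, the forecast of 2.05 Å for C6-C4 was 0.11 Å too short, which counts as a hit. The other contact of the ring appears as C8-O7 measuring 1.93 Å. The forecast of 2.55 Å for C8-O7 was 0.62 Å too long.

How far have the bonds changed at that point? For the measures used, the bond orders are of Wiberg's kind, in the IAO basis and the charges are IAO charges, at B3LYP-D3(BJ)/def2-SVP. By this count C6-C4 has made 42% of its change in bond order at the transition state, and C8-O7 has made 44% of its change in bond order. The ring as a whole shows a synchronicity of 0.98 at the transition state. As to the place of the saddle point on the path, the blind forecast that the transition state would be central holds: the saddle point is central.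

The energy remains. By convention, what follows is electronic energy at ωB97M-V/def2-TZVP on geometries from B3LYP-D3(BJ)/def2-SVP in the gas phase wherever nothing else is named, with each barrier counted from the separated molecules. At the geometry's own level, the 28.7 kcal/mol of electronic energy to distort partner A, the 12.4 kcal/mol of electronic energy to distort partner B and the electronic interaction energy of -17.1 kcal/mol between them add up to the barrier of 24.0 kcal/mol in electronic energy above the separated molecules at B3LYP-D3(BJ)/def2-SVP in the gas phase. The climb itself comes out as a 30.1 kcal/mol barrier in electronic energy above the separated molecules at ωB97M-V/def2-TZVP//B3LYP-D3(BJ)/def2-SVP in the gas phase. For the height, the blind forecast of 27.0 kcal/mol for the barrier in electronic energy above the separated molecules at ωB97M-V/def2-TZVP//B3LYP-D3(BJ)/def2-SVP in the gas phase was 3.1 kcal/mol too low.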